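In `C([CH:7]=[CH2:9])Oc1c(ccc([c:4]1)C(CCCCCC)(C)C)-c1cnccc1>>[CH:7]1COc2[c:4]([CH2:9]1)c(C(C)(CCCCCC)C)ccc2-c1cccnc1`, C4 is an aryl radical carbon flanked by the ring carbon that bears the oxygen and the ring carbon that bears the tertiary alkyl chain. The oxygen carries the allyl group, in which the terminal carbon C9 is double-bonded to C7. The pyridyl ring sits on the other neighbour of the oxygen-bearing carbon. The one bond drawn as new is C9-C4, and C9-C7 drops to a single bond, which leaves the radical centre on C7. As drawn, the step is a closure of a six-membered ring by an aryl radical on an allyl group.

The forecaster reasoned that an aryl radical was very reactive, since its unpaired electron had no delocalisation. The forecaster judged the step strongly exergonic, which should give an early transition state with a long forming bond. The ring constraint was thought to compress that bond slightly. The forecaster argued that the short tether through the oxygen and the methylene would hinder the approach to the radical orbital. That constraint should raise the electronic barrier above that of an unconstrained aryl addition to a terminal alkene. The forecaster assumed that the alkyl and pyridyl groups would have almost no effect, mistakenly taking both to be remote when the alkyl group is in fact ortho to C4. Freezing the rotations of the allyl chain should add a further penalty in free energy.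

How long are the two bonds at the transition state? The computation gives C9-C4 of length 2.29 Å in the transition structure and a C9-C7 distance of 1.35 Å in the transition state. Set beside these stands a C9-C7 distance of 1.32 Å at the reactant end. Completing the set are a C9-C4 distance of 1.52 Å at the product end of the path and a C9-C7 distance of 1.49 Å at the end of the path. The blind guess of 2.28 Å for C9-C4 at the saddle point proved 0.01 Å too short.

The energies come next. Both energies and geometries are those of OrbMol v2, a neural network potential. Energies are gas-phase free energy (low modes treated after Grimme, 1 atm and 298 K), measured from the path's first minimum. How high is the climb? This step has a barrier of 8.8 kcal/mol. The blind forecast of 9.0 kcal/mol for the barrier turned out 0.2 kcal/mol too high. The step comes with a reaction energy of -28.4 kcal/mol, between the path's two minima. The path was followed from one starting conformer. The potential was trained to match ωB97M-V in def2-TZVPD.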